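`C/[N:5]=[C:9](C)/[C:1](O)=[CH:8]\C`

A: The bond to be made is C8-N5. No bond is broken outright. Here is the reactant with its labels: `C/[N:5]=[C:9](C)/[C:1](O)=[CH:8]\C`. N5 is the imine nitrogen and bears a methyl group. C9 is the imine carbon, also with a methyl group. C1 bears the hydroxyl group, and C8 is the alkene end with one hydrogen and one methyl group.

B: So the chain runs N5, C9, C1, C8, and joining its two ends closes a ring of four atoms. What does the product look like?

A: It is `C[N:5]1[C:9](C)=[C:1](O)[C@H:8]1C`. In the drawing C9-N5 drops to a single bond. C1-C9 rises to a double bond. C1-C8 drops to a single bond. C8 ends up as a stereocentre inside the ring, with four different neighbours.

B: Four bonds change, then, and all four lie in the ring that the reacting atoms form at the transition state. I have three questions. Do these bonds change in one go or in separate stages? Where on the path does the transition state lie? And how high is the barrier?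

A: Two conventions are needed for that. For the electronic bookkeeping, the charges are IAO charges and the bond orders are of Wiberg's kind, in the IAO basis. For the energies, barriers are counted from the minimum at the reactant end of the path; unless something else is named they are given in electronic energy, in the gas phase, at B3LYP-D3(BJ)/def2-SVP.

B: Good. Take the question of stages.

A: The calculation finds that along the path the bonds change in one stage.

B: Then let us walk along it. The atoms to watch are N5 and C8, the two ends of the chain. How close are they near the reactant end of the stretch, and what is the energy there?

A: The calculation gives a point there: at 5% of the stretch of the path in which the bonds change the electronic energy at B3LYP-D3(BJ)/def2-SVP in the gas phase is 30.0 kcal/mol above the minimum at the reactant end of the path, with C8-N5 at 2.44 Å (bond order 0.14).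

B: Now move on to the top of the profile. The same pair of atoms is the thing to look at, with its distance and its bond order. Where is the top?

A: According to the calculation, the transition state lies at 51% of the stretch of the path in which the bonds change. By the same measure, judged by how far the bond changes have come, the transition state is central.

B: And the ring-closing bond itself, at what place does it pass the midpoint of its own change?

A: The calculation finds that C8-N5 reaches half of its change at 49% of the stretch of the path in which the bonds change.

B: Then show me N5 and C8 at the saddle point.

A: For that geometry the calculation finds that at 51% of the stretch of the path in which the bonds change the electronic energy at B3LYP-D3(BJ)/def2-SVP in the gas phase is 48.9 kcal/mol above the minimum at the reactant end of the path, with C8-N5 at 2.08 Å (bond order 0.54).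

B: That leaves the height as a number for the step as a whole. What is it for the path's own geometry method, and what does the second method give on the same geometries?

A: For the ring closure the calculation gives a barrier of 48.9 kcal/mol in electronic energy above the minimum at the reactant end of the path at B3LYP-D3(BJ)/def2-SVP in the gas phase. The single-point refinement gives a barrier of 49.5 kcal/mol in electronic energy above the minimum at the reactant end of the path at ωB97M-V/def2-TZVP//B3LYP-D3(BJ)/def2-SVP in the gas phase.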